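`COC(=O)[C:2]1=[C:8](C)[CH2:9][S@:4](=O)[O:3][CH2:1]1>>COC(=O)[C:2]([C:8](C)=[CH2:9])=[CH2:1].O=[S:4]=[O:3]`

`CCOC(=O)[C:2]1=[C:8](C)[CH2:9][S@@:4](=O)[O:3][CH2:1]1>>CCOC(=O)[C:2]([C:8](C)=[CH2:9])=[CH2:1].O=[S:4]=[O:3]`

One class holds both reactions shown: taken from left to right as drawn, either one is a retro-hetero-Diels-Alder loss of sulfur dioxide from a sultine to a diene.

Single change between the two: the group on C2 is methoxycarbonyl in the methoxycarbonyl member and ethoxycarbonyl in the ethoxycarbonyl member. Left-hand side of each: one molecule, a sultine, whose six-membered ring runs C1, C2, C8, C9, S4, O3 and back to C1, with a double bond at C8-C2 and an extra oxygen on S4. Right-hand side of each: two molecules, an open-chain diene and sulfur dioxide. The bond changes are the same in both members. C9-S4 breaks. C1-O3 breaks. C9-C8 rises to a double bond, and C2-C1 rises to a double bond, giving the diene its two methylene ends, C9 and C1. C8-C2 drops to a single bond. O3-S4 rises to a double bond. Now the location of the changed group. On both sides the ester group is bonded directly to C2, an atom whose bonds change. The part that differs, methyl against ethyl on the ester oxygen, is further off: the carbonyl carbon and that oxygen stand between it and C2.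

The structures of reactants and products were optimised once, at B3LYP-D3(BJ)/def2-SVP, and both levels use them; which member has the lower, that is the more negative, reaction energy is said only for differences above 1.0 kcal/mol; for both members the reaction energy is taken between the separate, relaxed molecules of the two sides, right-hand side less left-hand side; the four reaction energies are electronic energies, computed for the gas phase.

The methoxycarbonyl member's reaction energy at B3LYP-D3(BJ)/def2-SVP amounts to 16.9 kcal/mol, the ethoxycarbonyl member's to 18.9 kcal/mol, so that the methoxycarbonyl member lies 2.0 kcal/mol lower.

At B3LYP-D3(BJ)/def2-TZVP the methoxycarbonyl member shows a reaction energy of 7.4 kcal/mol, the ethoxycarbonyl member one of 8.3 kcal/mol: too close to call, the difference being 0.9 kcal/mol.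

The ethoxycarbonyl member's reaction energy less the methoxycarbonyl member's equals the energy of an exchange on paper, in which the ethoxycarbonyl member's reaction runs forwards and the methoxycarbonyl member's backwards.

Putting B3LYP-D3(BJ)/def2-TZVP in place of B3LYP-D3(BJ)/def2-SVP shifts the methoxycarbonyl member's reaction energy by -9.5 kcal/mol and the ethoxycarbonyl member's by -10.6 kcal/mol; with its sign, the difference is +2.0 kcal/mol before and +0.9 kcal/mol after the change, 1.1 kcal/mol apart.

For 306 counted pairs from 266 reactions of the class, the median sizes are 10.7 kcal/mol for the shift of a reaction energy and 0.3 kcal/mol for the change of a difference; in eight pairs out of ten the change stays at 0.9 kcal/mol or less; for the 159 pairs that can be ranked at B3LYP-D3(BJ)/def2-SVP, the ranking at B3LYP-D3(BJ)/def2-TZVP is the same in 130, reversed in none and too close to call in 29; this pair was itself counted for the class.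

Looking ahead to the next pair of this class, no correction is applied: the difference at B3LYP-D3(BJ)/def2-SVP is taken over at B3LYP-D3(BJ)/def2-TZVP, and eight times out of ten that misses by 0.9 kcal/mol or less; of the 159 ranked pairs the ranking survives in 130; single reaction energies are shifted at least twice as much, 10.7 kcal/mol against 0.3 kcal/mol in the median; whether either level is right in itself, these counts do not say.

In this pair the difference changes by 1.1 kcal/mol, outside the rule's 0.9 kcal/mol; and a ranking is possible at B3LYP-D3(BJ)/def2-SVP (the methoxycarbonyl member lower) but not at B3LYP-D3(BJ)/def2-TZVP.

How often such an estimate holds was counted on some computed cases of the class; for further cases it may hold less often.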